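`CC(C)(C)[N+:3]([BH3-:7])=[C:4](C)C`

H7-C4 and B7-H7 are the two bonds to find in this drawing: `CC(C)(C)[N+:3]([BH3-:7])=[C:4](C)C>>CC(C)(C)[N:3]([BH2:7])[CH:4](C)C`. As drawn, from left to right, this step is a hydride shift from boron to carbon in the Lewis adduct of a borane and an imine. The step starts from the Lewis adduct of the borane and the imine, and the B-N bond stays; the saddle point and the path are computed here for that adduct alone, in the gas phase. The left side is one uncharged molecule carrying two formal charges, plus on N3 and minus on B7. B7 has three hydrogens there, H7 among them, and a double bond joins C4 to N3. C4 bears two methyl groups, and N3 bears a tert-butyl group. The right side is one uncharged molecule with no formal charges: an amine whose nitrogen, N3, carries a boron group with two hydrogens on B7. H7-C4 is the new bond on this side, and B7-H7 is gone. C4-N3 drops to a single bond. On the right, C4 with the former H7 and its two methyl groups makes up an isopropyl group on N3. Counting bonds to neighbouring atoms, B7 has four on the left and three on the right, and C4 has three neighbours on the left and four on the right. Each reaction energy is the difference between the reactant and the product, each at its lowest located minimum: what the product side has, less what the reactant side has; throughout this class one molecule becomes another; the geometries, the harmonic frequencies and the energies all come from one level, B3LYP-D3(BJ)/def2-SVP in the gas phase. This step has an electronic reaction energy of -30.1 kcal/mol; with zero-point energy it stands at -28.0 kcal/mol: a correction of +2.1 kcal/mol. Zero-point energy is what vibrations hold even at absolute zero; the number of molecules stays the same, so no free motion is traded for vibration: the correction comes from vibrations that have grown stiffer or softer. For the 14,077 computed steps of whatever class in which one molecule becomes another, the largest with 26 non-hydrogen atoms, the middle one of the corrections is 0.0 kcal/mol; four in five stay between -0.9 kcal/mol and +1.8 kcal/mol; without a class to go by, the estimate is the electronic reaction energy itself, give or take 1.8 kcal/mol. Counting this class alone, 90 steps give a median correction of +1.8 kcal/mol, four in five between +1.1 kcal/mol and +2.8 kcal/mol; this step lies inside that range. The reaction energy with zero-point energy of a further step of this class is estimated by its electronic reaction energy plus 1.8 kcal/mol, the margin being 1.0 kcal/mol, that range's farthest reach from its median; the two margins come from how far the corrections scatter; the error of the level itself is in neither. Here the rule by the count of molecules leaves -30.1 kcal/mol as it stands, and the calculation gives -28.0 kcal/mol: a gap of 2.1 kcal/mol, outside that rule's margin of 1.8 kcal/mol. With the class known, -30.1 kcal/mol plus 1.8 kcal/mol comes to -28.3 kcal/mol, which leaves 0.3 kcal/mol to the computed -28.0 kcal/mol, inside the class's margin of 1.0 kcal/mol; of the two the class's rule lands nearer.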